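Here is the step I have to think through: `n1(c(=O)[nH]c(=O)c([C:2]#[CH:6])c1)[C@@H]1CO[C@@H]([C@@H](C1)O)CO.c1cc([N:4]=[N+:8]=[N-:7])ccc1OC>>COc1ccc(-[n:4]2[cH:6][c:2]([n:7][n:8]2)-c2cn([C@H]3C[C@@H](O)[C@H](OC3)CO)c([nH]c2=O)=O)cc1`.

C6-N4 has to form, and C2-N7 has to form. No bond has to break outright, and no atom leaves either molecule. In kind, the step is a cycloaddition of an azide to a terminal alkyne that gives the 1,4-triazole.

Now I read the atoms. C6 is the terminal alkyne carbon and carries one hydrogen. C2 is the inner alkyne carbon, and it carries the substrate's ring with its two carbonyl groups. N4 carries the methoxyphenyl ring of the anisyl azide. N7 is the terminal azide nitrogen, with a formal negative charge. N8 sits between N4 and N7, with a formal positive charge. C6-C2 is drawn as a triple bond. N4-N8 and N8-N7 are drawn as double bonds. The product holds a new five-membered ring of three nitrogens and two carbons. In that ring, N4 is bonded to C6 and to N8. C2 is bonded to C6 and to N7. N8 is bonded to N7. C6 keeps its hydrogen, C2 keeps the substrate's ring, and N4 keeps the methoxyphenyl ring.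

My questions are plain. Which of the two new bonds is shorter at the saddle point? How long are they in the product? What is the barrier, and where does the step finish? The energies and coordinates come from OrbMol v2 (a neural network potential). The potential stands in for ωB97M-V/def2-TZVPD. Geometries and energies both include a correction from a small network trained on similar steps at the potential's target DFT level.

I go to the transition state. C6-N4 at the saddle point, 2.13 Å, is shorter than C2-N7, 2.22 Å. In the product I read a C6-N4 distance of 1.35 Å in the path's last minimum and a C2-N7 distance of 1.36 Å at the path's end.

Now the height, and I fix the setting for it: the measure is gas-phase electronic energy, from the separated molecules. The calculation finds a 17.2 kcal/mol barrier for this step. A single starting conformer stands behind the barrier.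

Last, I compare the two sides. Computed, this step has a -78.2 kcal/mol reaction energy between the isolated, relaxed molecules of both sides.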